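Student: What happens bond by bond when this nitrone meets this alkene, and how high is the climb?

Tutor: Let us start from the drawing and take the two partners one at a time. One partner is `CC[N+:8](=[CH2:1])[O-:4]`. Its C1 is a bare methylene end with two hydrogens, joined by a double bond to N8. N8 bears the ethyl group and also O4, and the drawing puts a formal plus charge on N8 and a formal minus charge on O4. The other partner is `C[C:6](C)=[CH:3]OC(F)(F)F`. Its C6 bears two methyl groups, its C3 bears one hydrogen and the trifluoromethoxy group, and a double bond joins C3 to C6.

Put side by side, the whole step reads `CC[N+:8](=[CH2:1])[O-:4].C[C:6](C)=[CH:3]OC(F)(F)F>>CC[N:8]1[CH2:1][C@H:3](OC(F)(F)F)[C:6](C)(C)[O:4]1`. As drawn, from left to right, this step is a 1,3-dipolar cycloaddition of a nitrone to an alkene.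

Read the right-hand side atom by atom. The product `CC[N:8]1[CH2:1][C@H:3](OC(F)(F)F)[C:6](C)(C)[O:4]1` holds a ring of five atoms, running N8, C1, C3, C6, O4 and back to N8. Two bonds form, C1-C3 and O4-C6. C1-N8 drops to a single bond, and C3-C6 drops to a single bond. The ethyl group stays on N8, the trifluoromethoxy group stays on C3, and the two methyl groups stay on C6, now right next to O4.

So the drawing tells us which bonds must change; it leaves open where the transition state lies and how high it stands. Before any number, one convention: the setting, unless another is named: electronic energy, B3LYP-D3(BJ)/def2-SVP, the gas phase, with a barrier measured from the complex of the two partners. Likewise, bond orders are Wiberg bond orders in the IAO basis.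

Now walk along the path from the reactant end and keep your eyes on C1, C3, O4 and C6. Where does the transition state lie? Judged by how far the bond changes have come at the transition state, 38% on average (under 40% early, over 60% late), the transition state is early; the per cent of the stretch says where it lies on the way, which is another measure. The transition state is reached at 47% of the stretch of the path in which the bonds change. Look there at C1-C3 and O4-C6: the point at 47% of the stretch of the path in which the bonds change has an electronic energy at B3LYP-D3(BJ)/def2-SVP in the gas phase of 17.1 kcal/mol above the complex of the two partners, with 2.12 Å for C1-C3 (bond order 0.40), 2.16 Å for O4-C6 (0.31).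

How high is that climb? In the calculation the climb comes out as a barrier of 17.1 kcal/mol at B3LYP-D3(BJ)/def2-SVP in the gas phase, in electronic energy, above the complex of the two partners. Right beside it stands a barrier of 19.7 kcal/mol at ωB97M-V/def2-TZVP//B3LYP-D3(BJ)/def2-SVP in the gas phase, in electronic energy, above the complex of the two partners. The path has a single stage.

Then look once more at C1-C3 and O4-C6: the point at 96% of the stretch of the path in which the bonds change has an electronic energy at B3LYP-D3(BJ)/def2-SVP in the gas phase of 12.6 kcal/mol below the complex of the two partners, with 1.57 Å for C1-C3 (bond order 0.95), 1.65 Å for O4-C6 (0.81). At 96% of that stretch the path is not yet at its end: the energy there lies 9.2 kcal/mol above the minimum at the product end of the path. The calculation gives a reaction energy of -21.8 kcal/mol at B3LYP-D3(BJ)/def2-SVP in the gas phase, in electronic energy, between the minima at the two ends of the path.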